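Two bonds have to be made in `C=C[N:8]=[N+:5]=[N-:4].FC(F)[C:1]#[CH:9]>>C=C[n:8]1[n:5][n:4][c:1](C(F)F)[cH:9]1`: N8-C9 and N4-C1. As drawn, no bond breaks. The ring on the right holds N8, N5, N4, C1 and C9. The difluoromethyl group stands on C1, and the vinyl group stays on N8.

The step drawn here, read from left to right, is a 1,3-dipolar cycloaddition of an azide to an alkyne.

One saddle point connects these two sides. What do I mean when I say "the barrier"? How high is it? Where does it land when I change the kind of energy? Where does it land when I keep the geometries and change the level?

I fix my convention now: unless the sentence names something else, read every energy as electronic energy at ωB97M-V/def2-TZVP on geometries from B3LYP-D3(BJ)/def2-SVP in the gas phase and every barrier as measured from the separated molecules. I start with the bare electronic energy, and this step has a barrier of 18.5 kcal/mol at ωB97M-V/def2-TZVP//B3LYP-D3(BJ)/def2-SVP in the gas phase, in electronic energy, above the separated molecules.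

Now I go up the ladder of energies, one rung at a time. With the zero-point term in place, I write down a barrier of 19.1 kcal/mol at ωB97M-V/def2-TZVP//B3LYP-D3(BJ)/def2-SVP in the gas phase, in electronic energy with zero-point energy, above the separated molecules. Enthalpy is the next rung, and there I get a barrier of 18.9 kcal/mol at ωB97M-V/def2-TZVP//B3LYP-D3(BJ)/def2-SVP in the gas phase, in enthalpy, above the separated molecules.

The free energy of activation is the free-energy difference between the saddle point and the separated reactants, at a chosen temperature and standard state. The harmonic treatment gives a barrier of 30.3 kcal/mol at ωB97M-V/def2-TZVP//B3LYP-D3(BJ)/def2-SVP in the gas phase, in free energy (harmonic, 1 atm), above the separated molecules. I switch to the Grimme treatment of the low modes and note a barrier of 31.5 kcal/mol at ωB97M-V/def2-TZVP//B3LYP-D3(BJ)/def2-SVP in the gas phase, in free energy (low modes after Grimme, 1 atm), above the separated molecules.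

The standard state is the last rung. The harmonic route now gives a barrier of 28.4 kcal/mol at ωB97M-V/def2-TZVP//B3LYP-D3(BJ)/def2-SVP in the gas phase, in free energy (harmonic, 1 M), above the separated molecules. The Grimme route gives a barrier of 29.6 kcal/mol at ωB97M-V/def2-TZVP//B3LYP-D3(BJ)/def2-SVP in the gas phase, in free energy (low modes after Grimme, 1 M), above the separated molecules.

That finishes the kinds of energy. I go back to electronic energy, hold the structures still and swap the level. Keeping the structures of the saddle point and of the minima on both sides as B3LYP-D3(BJ)/def2-SVP gave them, the barrier in electronic energy above the separated molecules in the gas phase is 12.6 kcal/mol at B3LYP-D3(BJ)/def2-SVP, 11.8 kcal/mol at B3LYP-D3(BJ)/6-31G(d), 16.6 kcal/mol at M06-2X/6-31G(d), 18.5 kcal/mol at ωB97X-D/6-311+G(d,p) and 18.5 kcal/mol at ωB97M-V/def2-TZVP.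

I take the changes one by one. With the functional kept, in electronic energy in the gas phase, the change from B3LYP-D3(BJ)/def2-SVP to B3LYP-D3(BJ)/6-31G(d)//B3LYP-D3(BJ)/def2-SVP moves the barrier, counted from the separated molecules, by 0.8 kcal/mol: the two values count as about the same. Then I change the functional as well: in electronic energy in the gas phase, the change from B3LYP-D3(BJ)/def2-SVP to M06-2X/6-31G(d)//B3LYP-D3(BJ)/def2-SVP raises the barrier, counted from the separated molecules, by 4.0 kcal/mol. One change remains, and in electronic energy in the gas phase, the change from B3LYP-D3(BJ)/def2-SVP to ωB97X-D/6-311+G(d,p)//B3LYP-D3(BJ)/def2-SVP raises the barrier, counted from the separated molecules, by 5.9 kcal/mol.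

Last question: where does the step lead? It ends at `C=Cn1cc(C(F)F)nn1`.

The step has a reaction energy of -70.2 kcal/mol at B3LYP-D3(BJ)/def2-SVP in the gas phase, in electronic energy, between the minima at the two ends of the path.

It also has a reaction energy of -72.8 kcal/mol at ωB97M-V/def2-TZVP//B3LYP-D3(BJ)/def2-SVP in the gas phase, in electronic energy, between the minima at the two ends of the path.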